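For `O=[C:6]=[CH:7]Br.FC(F)(F)c1cccc([CH:1]=[O:4])c1>>O=[C:6]1[C@H:7](Br)[C@@H:1](c2cccc(C(F)(F)F)c2)[O:4]1`, which bonds have to change, and how far does the barrier differ between the settings it is computed for?

Start with the labels. C7-C1 forms and C6-O4 forms, so two bonds are made. C7-C6 drops to a single bond and C1-O4 drops to a single bond. Nothing is broken outright: each of those two keeps a single bond in the product, and both are part of the ring.

Look at the ketene on its own. C6 is the central carbon, with a double bond to C7 on one side and a double bond to its own oxygen on the other. C7 carries the bromine and one hydrogen. The oxygen on C6 stands outside the list of changes: it is a carbonyl oxygen at both ends of the reaction.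

Now the aldehyde. C1 carries one hydrogen and the aryl ring, and it has its double bond to O4. The trifluoromethyl group stands on that aryl ring, meta to C1, and it takes no part in the bond changes.

Walk round the product and you meet C6, C7, C1 and O4, and then C6 again, so the ring is four-membered, a lactone. Two of its atoms come from the ketene and two from the aldehyde. C6 keeps its carbonyl oxygen and now has O4 as its third neighbour. C7 keeps the bromine and its hydrogen, C1 keeps the aryl ring and its hydrogen, and each of these two carbons now has four single bonds, so the product as drawn holds two stereocentres.

Now to the barrier on the way to that ring.

Each number in a solvent rests on single points at the gas-phase geometries, in electronic energy at B3LYP-D3(BJ)/def2-SVP, and is set against the gas phase; the barrier is counted from the complex of the two partners; up to 0.5 kcal/mol counts as about the same.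

For this step the calculation gives a barrier of 18.6 kcal/mol in the gas phase.

The conductor-like model lowers the barrier by 4.3 kcal/mol in acetonitrile and lowers it by 2.1 kcal/mol in toluene.

SMD lowers the barrier by 5.0 kcal/mol in acetonitrile and lowers it by 2.3 kcal/mol in toluene.

Between the conductor-like model and SMD the barrier differs most for acetonitrile: by 0.7 kcal/mol, SMD's being the lower.

By charge is meant the IAO charge.

The labelled atoms are C6 and C7 of the ketene and C1 and O4 of the aldehyde, and at them C7-C1 and C6-O4 form, and C7-C6 and C1-O4 each drop to a single bond.

The labelled atoms bear 0.17 e less charge, whatever its sign, at the transition state than at the reactant end of the path.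

Take 100 steps computed alike whose labelled atoms bear over 0.10 e less charge, signs aside, at the transition state: acetonitrile in the conductor-like model lowers the barrier in 31 of them, leaves it about the same in 35 and raises it in 34; this step is among the 31 with the lower barrier; in SMD acetonitrile lowers this step's barrier.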